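Bonds to make and break in `C[CH2:1][CH:9](N)[NH:5][CH:4](N)N>>N[C-:4](N)/[NH+:5]=[CH:9]/N.C[CH3:1]`, by label: C1-H4 forms, C4-H4 breaks, C9-C1 breaks. Sorted by what happens to the bonds, this step stands with steps that start from one molecule, from two public data sets, recomputed at one level, in which likewise a carbon-hydrogen bond forms, a carbon-carbon bond breaks, a carbon-hydrogen bond breaks and a carbon-nitrogen single bond becomes a double bond. The class takes in which changing bonds share an atom and leaves out all else in a structure; in size the members go up to 9 non-hydrogen atoms.

Notes to self on the drawing. The reactant is one neutral open-chain molecule with four carbons and four nitrogens. C1 is a methylene carbon: it bears a methyl group and two hydrogens, and its remaining bond runs to C9. C9 bears one hydrogen and an amino group, and it is also bonded to N5. N5 is an amine nitrogen with one hydrogen of its own, and it links C9 to C4. C4 bears H4 and two amino groups, which puts three nitrogens on that one carbon. Count the path between the two atoms that have to meet: C1, C9, N5, C4, H4 are connected through four bonds in the reactant. Two molecules stand on the product side, both from this single step. One is ethane, where C1 bears the methyl group and three hydrogens, the former H4 among them. The other is a charged-up fragment with no net charge: N5 carries a positive formal charge and a double bond to C9, while C4 has no hydrogen and carries a negative formal charge next to its two amino groups.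

The two barriers are taken from the minimum at the reactant end of the path; one level serves throughout, B3LYP-D3(BJ)/def2-SVP, for geometries and harmonic frequencies too; free energies are for an ideal gas at 1 atm, 298.15 K; in this class one molecule passes through the saddle point. Three terms lead from the electronic barrier to the free energy of activation: zero-point energy, thermal enthalpy, and minus the temperature times the entropy, each as a change. A correction of -7.6 kcal/mol leads from this step's barrier of 72.4 kcal/mol in electronic energy to 64.8 kcal/mol in free energy. -1.9 kcal/mol is the entropy term by itself: translation and nearly all rotation of the single molecule carry through to the saddle point unchanged. In the 38 steps counted for this class the median correction is -5.9 kcal/mol, four in five from -7.3 kcal/mol to -3.7 kcal/mol; this step's correction lies under that range. An estimate for a further step of the class: its electronic barrier with 5.9 kcal/mol taken off, give or take 2.2 kcal/mol; at least four counted steps in five bear that out. Tried on this step: 72.4 kcal/mol with 5.9 kcal/mol taken off comes to 66.5 kcal/mol; the calculation gives 64.8 kcal/mol: 1.7 kcal/mol off, inside the margin; the margin is the greater distance from the median to an end of the range, so a step past the end nearer the median may still fall inside it. This step's electronic barrier is better taken from ωB97M-V/def2-TZVP, which on the same geometries gives 81.6 kcal/mol.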